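On seeing `C[C:3](=O)[C@H:1](N)[C:9](O)=[CH2:6]>>C[C:3](=O)[CH2:6]/[C:9](O)=[CH:1]/N`, the forecaster thought of an acetyl group moving across a three-carbon unit.

What do the structures show? C3 is the acetyl carbon, bonded to C1 in the reactant and to C6 in the product. C1 bears the amino group and C9 bears the hydroxyl group. C3-C6 forms and C1-C3 breaks. C9-C6 drops to a single bond and C1-C9 rises to a double bond.

How hard should this shift be? The forecaster pictured C3 bridging C1 and C6 at the transition state. It reasoned that the amino group on C1 would support that carbon as the acetyl carbon detached. It also reasoned that the hydroxyl group on C9 would strengthen the enol as a nucleophile toward C3. The carbonyl oxygen on C3 should make that carbon an acceptor. The forecaster judged that this push and pull would ease the shift. It also thought that the reorganization would stay demanding with no solvent for support.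

What should the transition state look like? The forecaster expected a bridged, nearly symmetric arrangement, mistakenly placing donors at both ends of the allylic fragment, when the hydroxyl group is on the middle carbon, C9, and C6 bears no donor. It concluded that the transition state would be central. It guessed that the two partial bonds would both be long and close in length. C3-C6 should be marginally the longer of the two, since the amino-bearing carbon should hold the acetyl group slightly tighter.

How high is the barrier in the calculation? Barriers are counted from the minimum at the reactant end of the path; unless something else is named they are given in electronic energy, in the gas phase, at ωB97M-V/def2-TZVP//B3LYP-D3(BJ)/def2-SVP. For the step as a whole, the calculation finds a -1.8 kcal/mol reaction energy in electronic energy between the minima at the two ends of the path at ωB97M-V/def2-TZVP//B3LYP-D3(BJ)/def2-SVP in the gas phase. Three functionals then speak to the climb: the barrier in electronic energy above the minimum at the reactant end of the path in the gas phase, always with the saddle point and the minima on both sides as optimised at B3LYP-D3(BJ)/def2-SVP, comes to 54.3 kcal/mol at B3LYP-D3(BJ)/def2-SVP, 58.0 kcal/mol at M06-2X/def2-TZVP and 59.2 kcal/mol at ωB97M-V/def2-TZVP. The blind forecast of 35.0 kcal/mol for the barrier in electronic energy above the minimum at the reactant end of the path at ωB97M-V/def2-TZVP//B3LYP-D3(BJ)/def2-SVP in the gas phase lies 24.2 kcal/mol under the calculated value.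

How long are the two partial bonds? For the breaking bond, the computed structures have C1-C3 measuring 1.55 Å at the reactant end of the path and C1-C3 measuring 1.99 Å at the transition state. The forecast of 2.20 Å for C1-C3 is 0.21 Å longer than the calculated value. For the forming bond, the optimised structures have C3-C6 measuring 1.53 Å at the product end of the path and C3-C6 measuring 2.03 Å at the transition state. The forecast of 2.25 Å for C3-C6 is 0.22 Å longer than the calculated value. C1-C3 at the transition state, 1.99 Å, is shorter than C3-C6, 2.03 Å.

How many stages does the path have? Along the path the bonds change in one stage.

How far has each bond come? The charges are IAO charges and the bond orders are of Wiberg's kind, in the IAO basis, at B3LYP-D3(BJ)/def2-SVP. For the two bonds to C3, the calculation has C3-C6 with a bond order of 0.44 at the transition state and C1-C3 with a bond order of 0.43. Along the carbon chain it has C1-C9 with a bond order of 1.21 and C9-C6 with a bond order of 1.23. Measured against the two ends of the path, C3-C6 has made 46% of its change in bond order, and C1-C3 has made 55% of its change in bond order. The two forming and breaking bonds have made 50% of their change in bond order on average. The blind forecast that the transition state would be central holds: the transition state is central.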